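`[F:4][C:2][F:1].CC(C)(c1ccc(C#N)cc1)[C:9]#[CH:5]`

On the carbene side, C2 carries two fluorines, F1 and F4, and nothing else; on the alkyne side, C5 carries one hydrogen and C9 carries a carbon with two methyl groups and a benzene ring. The reaction as drawn is `[F:4][C:2][F:1].CC(C)(c1ccc(C#N)cc1)[C:9]#[CH:5]>>CC(C)(c1ccc(C#N)cc1)[C:9]1=[CH:5][C@@:2]1([F:4])[F:1]`. As drawn, from left to right, this step is an addition of a singlet carbene to an alkyne (a cyclopropene forms). The carbene is difluorocarbene, `[F:4][C:2][F:1]`: a single carbon, C2, with its two fluorines and no hydrogen. The alkyne, `[CH:5]#[C:9]C(C)(C)c1ccc(C#N)cc1`, is a terminal one: C5 is the end carbon and C9 the inner carbon of the triple bond C5-C9. The carbon attached to C9 has four carbon neighbours: C9, the two methyl groups and the benzene ring. That six-membered ring has a cyano group on the ring carbon opposite the point of attachment. Two bonds form, both at C2: C2-C5 is one new bond and C2-C9 is the other. C5-C9 drops from a triple bond to a double bond. The two carbon-fluorine bonds are drawn single on both sides of the arrow. The hydrogen on C5 stays in place, and the methyl groups, the benzene ring and the cyano group are drawn the same on both sides. New in the product is a three-membered ring of C2, C5 and C9 with a double bond in it: C2 now bears two fluorines and two ring carbons, C5 its hydrogen, and C9 the carbon with the two methyl groups. Geometries from B3LYP-D3(BJ)/def2-SVP; on them electronic energies in the gas phase, barriers from the separated molecules. From M06-2X/def2-TZVP to ωB97M-V/def2-TZVP this step's barrier goes from 9.4 kcal/mol to 11.0 kcal/mol: by +1.6 kcal/mol. Eight of ten of the 35 steps of its class computed alike show a move between +1.0 kcal/mol and +1.9 kcal/mol, with a median of +1.6 kcal/mol: this step lies inside that span. In eight of ten or more of these steps the class's median, added to the barrier at M06-2X/def2-TZVP, gave the barrier at ωB97M-V/def2-TZVP to within 0.6 kcal/mol: on a next step of the class computed alike allow for that much. For this step the sum is 11.0 kcal/mol and the barrier at ωB97M-V/def2-TZVP 11.0 kcal/mol: 0.0 kcal/mol apart, within the allowance; taken as it is, the barrier at M06-2X/def2-TZVP misses that at ωB97M-V/def2-TZVP by 1.6 kcal/mol; this step is one of the 35 steps counted.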